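In `C[C@@H:8](c1c(F)c(F)c(F)c(F)c1F)[OH:6].FC[CH:1]=[O:5]>>C[C:8](c1c(F)c(F)c(F)c(F)c1F)=[O:6].FC[CH2:1][OH:5]`, H8-C1 forms and H6-O5 forms, while H8-C8 breaks and O6-H6 breaks. C8-O6 rises to a double bond, and C1-O5 drops to a single bond. Read it as you would any scheme. C8 carries a methyl group, the pentafluorophenyl ring, H8 and the oxygen O6, and O6 carries H6. C1 is the aldehyde carbon, with the fluoromethyl group on it and O5 doubly bonded to it. H8 has to travel from C8 to C1, and H6 from O6 to O5. The drawing holds nothing but these two molecules. The step drawn here, read from left to right, is an uncatalysed transfer of two hydrogens from an alcohol to a carbonyl group.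

What does this step cost, and how far does the number differ from one level to the next? The saddle point and the minima on both sides were optimised at B3LYP-D3(BJ)/def2-SVP in the gas phase, and every other level here is a single point on those structures. For the energies that come next, the level is B3LYP-D3(BJ)/def2-SVP in the gas phase, the energies are given in electronic energy and a barrier is counted from the separated molecules, unless something else is named.

The starting figure for the step is a barrier that comes to 17.2 kcal/mol above the separated molecules, in electronic energy at B3LYP-D3(BJ)/def2-SVP in the gas phase. Its balance between the two sides is a reaction energy that comes to -4.8 kcal/mol between the separate, relaxed molecules of the two sides, in electronic energy at B3LYP-D3(BJ)/def2-SVP in the gas phase.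

What does the step cost at B3LYP/def2-SVP? The calculation reaches a barrier that comes to 23.4 kcal/mol above the separated molecules, in electronic energy at B3LYP/def2-SVP//B3LYP-D3(BJ)/def2-SVP in the gas phase. Beside it stands a reaction energy that comes to -5.4 kcal/mol between the separate, relaxed molecules of the two sides, in electronic energy at B3LYP/def2-SVP//B3LYP-D3(BJ)/def2-SVP in the gas phase. From B3LYP-D3(BJ)/def2-SVP to B3LYP/def2-SVP//B3LYP-D3(BJ)/def2-SVP the barrier, counted from the separated molecules, rises by 6.2 kcal/mol; both barriers are in electronic energy in the gas phase.

The next two levels differ in their basis sets, so take them as a pair. The first of the pair brings a barrier that comes to 27.0 kcal/mol above the separated molecules, in electronic energy at M06-2X/6-311+G(d,p)//B3LYP-D3(BJ)/def2-SVP in the gas phase. For the balance of the step it brings a reaction energy that comes to -3.9 kcal/mol between the separate, relaxed molecules of the two sides, in electronic energy at M06-2X/6-311+G(d,p)//B3LYP-D3(BJ)/def2-SVP in the gas phase. From B3LYP-D3(BJ)/def2-SVP to M06-2X/6-311+G(d,p)//B3LYP-D3(BJ)/def2-SVP the barrier, counted from the separated molecules, rises by 9.8 kcal/mol; both barriers are in electronic energy in the gas phase.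

The second of the pair brings a barrier that comes to 26.9 kcal/mol above the separated molecules, in electronic energy at M06-2X/def2-TZVP//B3LYP-D3(BJ)/def2-SVP in the gas phase. Its balance is a reaction energy that comes to -4.2 kcal/mol between the separate, relaxed molecules of the two sides, in electronic energy at M06-2X/def2-TZVP//B3LYP-D3(BJ)/def2-SVP in the gas phase. From B3LYP-D3(BJ)/def2-SVP to M06-2X/def2-TZVP//B3LYP-D3(BJ)/def2-SVP the barrier, counted from the separated molecules, rises by 9.7 kcal/mol; both barriers are in electronic energy in the gas phase.

One name remains. What does the step cost at ωB97X-D/def2-TZVP? The calculation arrives at a barrier that comes to 27.7 kcal/mol above the separated molecules, in electronic energy at ωB97X-D/def2-TZVP//B3LYP-D3(BJ)/def2-SVP in the gas phase. The two sides stand at a reaction energy that comes to -3.8 kcal/mol between the separate, relaxed molecules of the two sides, in electronic energy at ωB97X-D/def2-TZVP//B3LYP-D3(BJ)/def2-SVP in the gas phase. From B3LYP-D3(BJ)/def2-SVP to ωB97X-D/def2-TZVP//B3LYP-D3(BJ)/def2-SVP the barrier, counted from the separated molecules, rises by 10.5 kcal/mol; both barriers are in electronic energy in the gas phase.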